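The forecaster's first thought came on seeing this drawing, and we put it on the board as it stands: `F/[CH:5]=[CH:3]/[CH:6]=[CH2:2].Fc1cccc([CH:4]=[O:1])c1>>Fc1cccc([C@H:4]2[CH2:2][CH:6]=[CH:3][C@H:5](F)[O:1]2)c1`.

The step drawn here, read from left to right, is a hetero-Diels-Alder reaction of a diene with a heterodienophile.

Partner A is `[CH2:2]=[CH:6]/[CH:3]=[CH:5]/F`, which bears C2, C3, C5 and C6, and partner B is `[O:1]=[CH:4]c1cccc(F)c1`, which bears O1 and C4.

Let us read the drawing slowly before we reason from it. Partner A is a chain of four carbons, C5, C3, C6 and C2, with double bonds at both ends of the chain, and fluorine sits on C5. Partner B carries its aldehyde group on a benzene ring, with a ring fluorine meta to that group. Two bonds form, C2-C4 and C5-O1. On the right of the arrow we see a six-membered ring that holds O1, with the aryl ring on C4 and fluorine on C5. C6-C3 rises to a double bond, while C2-C6, C3-C5 and C4-O1 each drop to a single bond. The path we follow is the exo one.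

Now the forecaster's reasoning. The forecaster thought that the fluorine on C5 would feed electron density into the chain and build it up at the far end, C2. It reasoned that C2 would then be the nucleophilic end and would reach for the electrophilic carbonyl carbon C4. The forecaster judged that C5 would be the less nucleophilic end, and that O1 would be a poor acceptor for it. The forecaster expected C2-C4 to be well along at the transition state, and it expected C5-O1 to stay long. The forecaster argued that O1 would commit only once C2-C4 had largely organised the ring. On the height of the climb, the forecaster reasoned that a simple aromatic aldehyde would be a weak partner without a Lewis acid, and that the chain would be only mildly activated. It expected a barrier above that of a carbon-carbon case between plain partners. The forecaster concluded that the transition state would be central, with one bond well formed and the other lagging.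

Now we go to the calculation, and we start with the geometry. The reacting atoms form a ring of six atoms at the saddle point, which has a single imaginary frequency of 507i cm-1. The carbon end of the new ring shows C2-C4 measuring 2.13 Å at the transition state.

The forecast of 2.05 Å for C2-C4 turned out 0.08 Å too short, which counts as a hit.

At the oxygen end we read C5-O1 measuring 1.95 Å.

The forecast of 2.45 Å for C5-O1 turned out 0.50 Å too long.

For scale, the other end of the path has C2-C4 measuring 1.53 Å at the product end of the path and C5-O1 measuring 1.38 Å. Now the motion across the saddle point: C2-C4 makes up 59% of the stretching of the two forming bonds in the imaginary mode, and C5-O1 makes up 41% of the stretching of the two forming bonds in the imaginary mode.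

The next question on the board is how high that saddle point stands. Here the level is ωB97M-V/def2-TZVP//B3LYP-D3(BJ)/def2-SVP in the gas phase, energies are told in electronic energy and a barrier is measured from the separated molecules, save where something else is named. Across the functionals we have to hand, the barrier in electronic energy above the separated molecules in the gas phase, always with the saddle point and the minima on both sides as optimised at B3LYP-D3(BJ)/def2-SVP, comes to 18.5 kcal/mol at B3LYP-D3(BJ)/def2-SVP, 21.9 kcal/mol at M06-2X/6-311+G(d,p), 22.8 kcal/mol at M06-2X/def2-TZVP, 16.3 kcal/mol at PBE0-D3(BJ)/def2-SVP and 23.4 kcal/mol at ωB97M-V/def2-TZVP.

The blind forecast of 27.0 kcal/mol for the barrier in electronic energy above the separated molecules at ωB97M-V/def2-TZVP//B3LYP-D3(BJ)/def2-SVP in the gas phase turned out 3.6 kcal/mol too high.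

Where does the path end? The whole step carries a reaction energy of -33.5 kcal/mol between the separate, relaxed molecules of the two sides, in electronic energy at ωB97M-V/def2-TZVP//B3LYP-D3(BJ)/def2-SVP in the gas phase. We also try a continuum medium around the molecules: at B3LYP-D3(BJ)/def2-SVP, in electronic energy, a conductor-like polarizable continuum model of acetonitrile in place of the gas phase raises the barrier, counted from the separated molecules, by 1.1 kcal/mol. For a second medium, at B3LYP-D3(BJ)/def2-SVP, in electronic energy, the SMD (solvation model based on density) continuum model of toluene in place of the gas phase moves the barrier, counted from the separated molecules, by 0.6 kcal/mol: the two values count as about the same.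

Let us go back to the separate molecules and look at their orbitals. Partner A offers the HOMO of partner A at -6.5 eV at B3LYP-D3(BJ)/def2-SVP, and partner B offers the LUMO of partner B at -2.1 eV at B3LYP-D3(BJ)/def2-SVP. In the opposite pairing we have the HOMO of partner B at -7.3 eV at B3LYP-D3(BJ)/def2-SVP and the LUMO of partner A at -0.9 eV at B3LYP-D3(BJ)/def2-SVP. The gap from the HOMO of partner A to the LUMO of partner B at B3LYP-D3(BJ)/def2-SVP, 4.3 eV, is smaller than the gap from the HOMO of partner B to the LUMO of partner A at B3LYP-D3(BJ)/def2-SVP, 6.4 eV.

Before we follow the electrons and the bonds, we write our terms on the board: by bond order is meant the Wiberg bond order in the IAO basis, by charge the IAO charge, at B3LYP-D3(BJ)/def2-SVP. The fluorine-bearing carbon has C5 with a charge of 0.16 e at the reactant end of the path and then C5 with a charge of 0.31 e at the transition state. The carbonyl carbon has C4 with a charge of 0.26 e at the reactant end of the path and then C4 with a charge of 0.15 e at the transition state. Its oxygen has O1 with a charge of -0.39 e at the reactant end of the path and then O1 with a charge of -0.44 e at the transition state.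

Now the bonds themselves at the saddle point. The new pair shows C2-C4 with a bond order of 0.43 and C5-O1 with a bond order of 0.37. Along the old carbon chain we find C6-C3 with a bond order of 1.44, C2-C6 with a bond order of 1.43 and C3-C5 with a bond order of 1.37. The carbonyl group stands at C4-O1 with a bond order of 1.41. Along the path C2-C4 and C5-O1 change together, and along the path the bonds change in one stage. Counted as progress, C2-C4 has covered 43% of the way to its product bond order at the transition state, and C5-O1 has covered 37% of the way to its product bond order. The two forming bonds have made 40% of their change in bond order on average.

Where on the path, then, does the saddle point stand?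

The blind forecast that the transition state would be central does not hold: this is an early transition state.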